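`C/[N+:3]([O-:7])=[CH:2]/C1CC1.FC(F)[C:1]#[CH:6]`

The ring of atoms in which the bonds change has five members, C2, N3 and O7 from one molecule and C1 and C6 from the other, in the reaction `C/[N+:3]([O-:7])=[CH:2]/C1CC1.FC(F)[C:1]#[CH:6]>>C[N:3]1[O:7][CH:6]=[C:1](C(F)F)[C@@H:2]1C1CC1`. The molecule that supplies C2, N3 and O7 is a nitrone: N3 is double-bonded to C2 and single-bonded to O7, with the formal positive charge on N3 and the formal negative charge on O7. A methyl group sits on N3, and C2 bears one hydrogen and a cyclopropyl group, whose three-membered ring is attached directly to that carbon. The other molecule is a terminal alkyne, in which C1 and C6 are joined by the triple bond. C6 bears a hydrogen and C1 bears a difluoromethyl group. The C2-C1 bond forms between the carbon end of the nitrone and the substituted alkyne carbon, and the O7-C6 bond forms between the oxygen and the terminal alkyne carbon. C2-N3 drops to a single bond, and C1-C6 drops to a double bond. The product is neutral, and its new five-membered ring holds N3 with three single bonds and C2 as a stereocentre.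

A card (the numbers of one class's reactions, counted together) of this reaction's class rests on 43 reactions that we have computed ourselves; each is, as drawn, a 1,3-dipolar cycloaddition of a nitrone to an alkyne; without exception they pair a nitrone with a terminal alkyne; for each the path counted is the one that bonds the substituted carbon of the alkyne to the carbon end of the dipole. Among the card's reactions the group on the nitrone's carbon and the group on the triple bond change; that is all in which they differ as drawn. The level is ωB97M-V/def2-TZVP//B3LYP-D3(BJ)/def2-SVP in the gas phase, the energies are electronic, and a barrier counts from the separated molecules. From 7.8 kcal/mol to 16.5 kcal/mol run the middle eight tenths of the card's barriers; the median of all is 9.8 kcal/mol. On its own members, one left out at a time, the card's estimate errs by 2.6 kcal/mol on the mean and stays within two kcal/mol for 53% of them. For this reaction the estimate, the median of the other members, is 9.9 kcal/mol. Calculated, this reaction's barrier is 8.0 kcal/mol. This barrier lies inside the span in which eight of ten of the card's barriers lie. The estimate came out 1.9 kcal/mol too high, a miss smaller than the card's mean error of 2.6 kcal/mol. At the saddle point, for C2-C1 the card's middle eight tenths run from 2.22 Å to 2.32 Å, the card's estimate is 2.25 Å, the calculated length 2.28 Å; for O7-C6 the card's middle eight tenths run from 1.95 Å to 2.09 Å, the card's estimate is 2.02 Å, the calculated length 2.03 Å.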